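`C[C@@]12[C@H]3[C@](C)(CCC2)c2c(C([C@@H]3OC1)=O)cc(C(C)C)c(OC[CH:3]=[CH2:1])[c:5]2`

The bonds you have to watch are C3-C5 and C1-C3, in this step: `C[C@@]12[C@H]3[C@](C)(CCC2)c2c(C([C@@H]3OC1)=O)cc(C(C)C)c(OC[CH:3]=[CH2:1])[c:5]2>>C[C@]12[C@@H]3[C@@H](OC2)C(c2c([C@@]3(C)CCC1)[c:5]1[C@@H:3]([CH2:1])COc1c(c2)C(C)C)=O`. C3-C5 forms. C1-C3, a double bond in the reactant, becomes a single bond. Does anything have to break? As drawn, nothing does. The drawing shows an attack of an aryl radical on an allyl group that makes a five-membered ring.

Now, what sits around the reacting atoms? C5 is a ring carbon bearing the unpaired electron. One of its ring neighbours carries the oxygen of the allyl group, and the other carries a quaternary carbon with a methyl group. C3 is joined through a methylene group to that oxygen, so C5 and C3 are linked by a chain of three atoms: the ring carbon, the oxygen and the methylene carbon. In the product, C1 is a methylene end bearing the unpaired electron, attached to C3.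

So you have two questions about the transition state. How far apart are C3 and C5 there, and what does C1-C3 look like? The optimised structure has C3-C5 at 2.31 Å in the transition state and C1-C3 measuring 1.35 Å at the transition state. To judge those lengths, set them beside the structures on either side. For the double bond, the computation finds C1-C3 at 1.32 Å at the reactant end and C1-C3 measuring 1.49 Å at the end of the path. The new ring bond appears with C3-C5 measuring 1.53 Å at the product end.

Now for the energies: barriers count from the starting minimum, in gas-phase free energy (low modes after Grimme, at 298 K and 1 atm). OrbMol v2 (a neural network potential) produced energies and structures. How high is the climb? This step has a barrier of 4.1 kcal/mol. And where does it finish? The product lies at a reaction energy that comes to -29.5 kcal/mol from one end of the path to the other. The barrier rests on a single initial conformer. The potential approximates ωB97M-V/def2-TZVPD.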